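`c1c2ccccc2c(cc1)NC(=O)N(c1[c:3]c(C(C)(C)C)nn1CC(=O)N1CCS(CC1)(=O)=O)C[CH:7]=[CH2:2]`

As drawn, C3 in `c1c2ccccc2c(cc1)NC(=O)N(c1[c:3]c(C(C)(C)C)nn1CC(=O)N1CCS(CC1)(=O)=O)C[CH:7]=[CH2:2]` is the radical carbon of a pyrazole ring and has no hydrogen. A tert-butyl group sits on one neighbouring ring carbon. The other neighbour carries a nitrogen that bears both the allyl group and a urea carbonyl, and the urea runs on to a naphthyl group. Next to that ring carbon, a ring nitrogen holds a side chain with an amide carbonyl and a cyclic sulfone. In the allyl group, C7 is the inner alkene carbon and C2 the terminal one.

The other side of the step is `C(N1CCS(=O)(=O)CC1)(=O)Cn1nc([c:3]2[C@@H:7]([CH2:2])CN(c12)C(=O)Nc1c2ccccc2ccc1)C(C)(C)C`. Between the two drawings C7-C3 forms and C2-C7 turns into a single bond, which leaves the unpaired electron on C2. C7 is a stereocentre in the product, and C2 is a methylene radical attached to the new ring.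

The reaction is a five-membered ring closure by an aryl radical on an allyl group.

What has to be settled is plain. How far apart are C7 and C3 at the transition state? How much has the alkene bond stretched there? The reactant has C2-C7 measuring 1.32 Å at the reactant end of the path. The saddle point shows C7-C3 measuring 2.24 Å at the saddle point, with C2-C7 of length 1.35 Å at the saddle point. The product shows C7-C3 at 1.52 Å at the path's end, with C2-C7 of length 1.48 Å at the path's product end.

How high is the climb, and where does the step finish? For the energies, the measure is gas-phase free energy (1 atm, 298 K, Grimme's treatment of low modes), from the starting minimum. Behind both energies and geometries stands a neural network potential named OrbMol v2. The calculation gives the ring closure a barrier of 6.9 kcal/mol. The computed balance of the step is a reaction energy of -27.0 kcal/mol, between the path's two minima. One starting conformer stands behind the barrier. The potential approximates ωB97M-V with def2-TZVPD.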